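The bonds to make in `[N-:4]=[N+:1]=[O:9].O=C1C=CC(=O)N1C[CH:5]=[CH2:6]>>O=C1C=CC(=O)N1C[C@@H:5]1[N:4]=[N:1][O:9][CH2:6]1` are O9-C6 and N4-C5, and no bond comes apart completely. On one side stands `[N-:4]=[N+:1]=[O:9]`, a chain of three atoms with N4 at one end, N1 in the middle and O9 at the other end. As drawn, N4 carries a negative formal charge, N1 a positive one, and O9 carries none. On the other side stands `[CH2:6]=[CH:5]CN1C(=O)C=CC1=O`, an imide ring with an allyl arm on its nitrogen. The arm ends in the double bond C6-C5: C6 is the terminal methylene end, and C5 is the carbon joined to the methylene link back to the imide nitrogen. The imide ring also holds a carbon-carbon double bond of its own, and that one takes no part: it stands unchanged in the product.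

So the two ends of the chain go across C6-C5: O9 goes to C6 and N4 goes to C5. C6-C5 drops to a single bond, and O9-N1 drops to a single bond as well. N4-N1 is drawn double on both sides of the arrow. The formal charges on N4 and N1 are gone in the product. What comes out is a ring of five atoms as drawn, running C5, N4, N1, O9, C6 and back to C5, with the imide joined to C5 through its methylene link. C5 is drawn as a stereocentre in the product. No hydrogen moves anywhere in this step.

At the saddle point the reacting atoms form a ring of five atoms. How high is the barrier to closing that ring?

Each number in a solvent rests on single points at the gas-phase geometries, in electronic energy at B3LYP-D3(BJ)/def2-SVP, and is set against the gas phase; the barrier is counted from the complex of the two partners; up to 0.5 kcal/mol counts as about the same. The ring closure faces, in the calculation, a barrier of 29.3 kcal/mol in the gas phase. The imide ring and its two carbonyl groups stand unchanged on both sides of the arrow. In the conductor-like model acetonitrile lowers the barrier by 1.2 kcal/mol and toluene lowers it by 0.6 kcal/mol. In SMD acetonitrile lowers the barrier by 1.9 kcal/mol and toluene lowers it by 0.9 kcal/mol. As drawn in the product, O9 is bonded to N1 and C6. Between the conductor-like model and SMD the barrier differs most for acetonitrile: by 0.7 kcal/mol, SMD's being the lower. The charges are IAO charges. The labelled atoms are N4, N1 and O9 of the chain and C5 and C6 of the allyl arm, and at them O9-C6 and N4-C5 form, while O9-N1 and C6-C5 each drop to a single bond, with N4-N1 drawn double on both sides. Signs aside, the labelled atoms bear 0.31 e less charge at the transition state than at the reactant end of the path. In every 100 steps computed alike whose labelled atoms bear over 0.10 e less charge, signs aside, at the transition state, acetonitrile in the conductor-like model lowers the barrier in 31, raises it in 33 and leaves it about the same in 36: this step belongs to the 31 with the lower barrier; in SMD acetonitrile lowers this step's barrier.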